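In `COC(=O)[C:6]([C:7](C)=[CH2:5])=[CH2:8]` an ester group sits on C6 and a methyl group on C7. Each of these two inner carbons carries a methylene end, C8 on C6 and C5 on C7. In `FC[CH:3]=[O:2]` a fluoromethyl group sits on the aldehyde carbon C3, which is double-bonded to O2. The step as drawn is `COC(=O)[C:6]([C:7](C)=[CH2:5])=[CH2:8].FC[CH:3]=[O:2]>>COC(=O)[C:6]1=[C:7](C)[CH2:5][C@H:3](CF)[O:2][CH2:8]1`.

As drawn, from left to right, this step is a hetero-Diels-Alder reaction of a diene with a heterodienophile.

Which bonds change? Two new bonds form, C5-C3 and C8-O2. C7-C6 rises to a double bond. C5-C7 drops to a single bond, C6-C8 drops to a single bond, and C3-O2 drops to a single bond. The reacting atoms form a ring of six atoms at the endo transition state.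

What would one expect from these structures? The forecaster reasoned that the ester group on C6 would lower the nucleophilicity of the diene. It thought the methyl group on C7 would give weak donation. The forecaster expected the fluoromethyl group to make the aldehyde somewhat more electrophilic. A carbonyl should still be a poor dienophile. The forecaster concluded that the barrier would lie above that of an all-carbon cycloaddition.

The forecaster reasoned that turning two pi bonds into two sigma bonds would release energy. It expected a smaller release than in an all-carbon case because the carbonyl pi bond would be strong. It thought the product would trade the conjugation of the free diene for that of the ester group.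

How high is the saddle point? What follows is electronic energy at ωB97M-V/def2-TZVP on geometries from B3LYP-D3(BJ)/def2-SVP in the gas phase, with each barrier counted from the separated molecules, wherever nothing else is named. The calculation finds a barrier of 16.7 kcal/mol in electronic energy above the separated molecules at ωB97M-V/def2-TZVP//B3LYP-D3(BJ)/def2-SVP in the gas phase. The blind forecast of 24.0 kcal/mol for the barrier in electronic energy above the separated molecules at ωB97M-V/def2-TZVP//B3LYP-D3(BJ)/def2-SVP in the gas phase turned out 7.3 kcal/mol too high.

What does the kind of energy do to this figure? The first correction brings a barrier of 19.0 kcal/mol in electronic energy with zero-point energy above the separated molecules at ωB97M-V/def2-TZVP//B3LYP-D3(BJ)/def2-SVP in the gas phase. Next comes a barrier of 18.0 kcal/mol in enthalpy above the separated molecules at ωB97M-V/def2-TZVP//B3LYP-D3(BJ)/def2-SVP in the gas phase. The step to free energy gives a barrier of 32.7 kcal/mol in free energy (harmonic, 1 atm) above the separated molecules at ωB97M-V/def2-TZVP//B3LYP-D3(BJ)/def2-SVP in the gas phase. The treatment of low modes then gives a barrier of 32.8 kcal/mol in free energy (low modes after Grimme, 1 atm) above the separated molecules at ωB97M-V/def2-TZVP//B3LYP-D3(BJ)/def2-SVP in the gas phase.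

The standard state of a free energy names the reference to which each species is referred: a fixed pressure for a gas, a fixed molar concentration for a dissolved species. On the molar footing the calculation has a barrier of 30.8 kcal/mol in free energy (harmonic, 1 M) above the separated molecules at ωB97M-V/def2-TZVP//B3LYP-D3(BJ)/def2-SVP in the gas phase. Beside it stands a barrier of 30.9 kcal/mol in free energy (low modes after Grimme, 1 M) above the separated molecules at ωB97M-V/def2-TZVP//B3LYP-D3(BJ)/def2-SVP in the gas phase.

From where is the climb counted? Everything so far starts at the separated molecules. The two partners also form a complex, and from it the calculation has a barrier of 22.1 kcal/mol in electronic energy above the complex of the two partners at ωB97M-V/def2-TZVP//B3LYP-D3(BJ)/def2-SVP in the gas phase. The same zero gives a barrier of 26.7 kcal/mol in free energy (harmonic, 1 atm) above the complex of the two partners at ωB97M-V/def2-TZVP//B3LYP-D3(BJ)/def2-SVP in the gas phase. Counted from the complex of the two partners the barrier in electronic energy at B3LYP-D3(BJ)/def2-SVP in the gas phase is 7.1 kcal/mol higher than counted from the separated molecules. One caution: in a basis of this size each partner borrows the other's basis functions once the two are close, which lowers the complex and the transition state by a few kcal/mol against the separated molecules (basis-set superposition).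

Now to where the step leads. The blind forecast of -18.0 kcal/mol for the reaction energy in electronic energy between the separate, relaxed molecules of the two sides at ωB97M-V/def2-TZVP//B3LYP-D3(BJ)/def2-SVP in the gas phase turned out 16.5 kcal/mol too high. The step shows a reaction energy of -34.5 kcal/mol in electronic energy between the separate, relaxed molecules of the two sides at ωB97M-V/def2-TZVP//B3LYP-D3(BJ)/def2-SVP in the gas phase. The path has a reaction energy of -25.6 kcal/mol in electronic energy between the minima at the two ends of the path at ωB97M-V/def2-TZVP//B3LYP-D3(BJ)/def2-SVP in the gas phase. Its geometry level gives a reaction energy of -25.7 kcal/mol in electronic energy between the minima at the two ends of the path at B3LYP-D3(BJ)/def2-SVP in the gas phase.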